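Start with what is drawn. The diazo compound `CN(C)C(=O)[CH:1]=[N+:4]=[N-:8]` carries a dimethylamide group on C1, the carbon that also bears the one hydrogen. The alkyne `COC(=O)[C:5]#[C:7]C(F)(F)F` has a methyl ester group on C5 and a trifluoromethyl group on C7. In the product `COC(=O)[C:5]1=[C:7](C(F)(F)F)[C@H:1](C(=O)N(C)C)[N:4]=[N:8]1` the bond C1-C7 forms and the bond N8-C5 forms, and the reacting atoms make a ring of five at the transition state. C1 keeps its hydrogen and its amide, with the trifluoromethyl-bearing C7 as its neighbour in the ring.

The forecaster reasoned that the amide would pull electron density from the diazo carbon and would make the barrier higher than for a plain alkyl diazo compound. It reasoned that the alkyne, with ester and trifluoromethyl group, should still be a willing acceptor for the filled orbital of the diazo partner. It expected some extra cost where the trifluoromethyl group and the amide come close at the new carbon-carbon bond. For the reaction energy, the forecaster argued that trading two pi bonds for two sigma bonds should release plenty of energy. It thought that a product ring without a sextet and a diazo compound stabilised by its amide would hold that release back.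

Now the numbers, and first the convention: what follows is electronic energy at ωB97M-V/def2-TZVP on geometries from B3LYP-D3(BJ)/def2-SVP in the gas phase wherever nothing else is named, with each barrier counted from the separated molecules. For this saddle point the calculation gives a 10.3 kcal/mol barrier in electronic energy above the separated molecules at ωB97M-V/def2-TZVP//B3LYP-D3(BJ)/def2-SVP in the gas phase. On the height of the climb, the blind forecast of 17.0 kcal/mol for the barrier in electronic energy above the separated molecules at ωB97M-V/def2-TZVP//B3LYP-D3(BJ)/def2-SVP in the gas phase came out 6.7 kcal/mol too high. The two sides of the equation are separated by a -54.9 kcal/mol reaction energy in electronic energy between the separate, relaxed molecules of the two sides at ωB97M-V/def2-TZVP//B3LYP-D3(BJ)/def2-SVP in the gas phase. The blind forecast of -38.0 kcal/mol for the reaction energy in electronic energy between the separate, relaxed molecules of the two sides at ωB97M-V/def2-TZVP//B3LYP-D3(BJ)/def2-SVP in the gas phase came out 16.9 kcal/mol too high.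

That same saddle point can be quoted in other kinds of energy. With vibrations included, going from electronic energy to electronic energy with zero-point energy at B3LYP-D3(BJ)/def2-SVP in the gas phase moves the barrier, counted from the separated molecules, by 1.0 kcal/mol, which counts as about the same. One step on, going from electronic energy to enthalpy at B3LYP-D3(BJ)/def2-SVP in the gas phase moves the barrier, counted from the separated molecules, by 0.6 kcal/mol, which counts as about the same. Free energy is a different matter: going from electronic energy to free energy (harmonic, 1 atm) at B3LYP-D3(BJ)/def2-SVP in the gas phase raises the barrier, counted from the separated molecules, by 15.7 kcal/mol. With the softest vibrations treated separately, going from electronic energy to free energy (low modes after Grimme, 1 atm) at B3LYP-D3(BJ)/def2-SVP in the gas phase raises the barrier, counted from the separated molecules, by 16.2 kcal/mol. The standard state of a free energy for dissolved species is a fixed concentration of one mole per litre for every species, in place of a fixed gas pressure. With that convention and the low-mode treatment, the result is a 24.7 kcal/mol barrier in free energy (low modes after Grimme, 1 M) above the separated molecules at ωB97M-V/def2-TZVP//B3LYP-D3(BJ)/def2-SVP in the gas phase.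

The other choice is where the count starts. The two partners form a complex on their way to the saddle point, and from there one finds a 13.0 kcal/mol barrier in electronic energy above the complex of the two partners at ωB97M-V/def2-TZVP//B3LYP-D3(BJ)/def2-SVP in the gas phase. The matching free energy is a 14.2 kcal/mol barrier in free energy (low modes after Grimme, 1 M) above the complex of the two partners at ωB97M-V/def2-TZVP//B3LYP-D3(BJ)/def2-SVP in the gas phase.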